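I start with the ring as drawn, `O=C1N[CH2:1][C:2](=O)[CH2:9][C:7]1=O`. It is a six-membered ring holding one nitrogen. C1 is a methylene group. On one side it is bonded to the ring nitrogen, on the other to C2. C2 is a ketone carbon and carries its own oxygen. C9 is the second methylene group, bonded to C2 and to C7. C7 is again a carbonyl carbon, and its other neighbour is the amide carbonyl next to nitrogen. I note that C2 and C9 are flanked by C1 and C7.

Now the products. I see `O=[C:7]1[CH2:1]NC1=O` and `[CH2:9]=[C:2]=O`. The small fragment holds C2, its oxygen and C9. I read off what has to happen. C1-C2 breaks. C9-C7 breaks. C1-C7 forms, and that gives a four-membered ring in the lactam product. C9-C2 rises to a double bond in the fragment that leaves. I write the whole step once: `O=C1N[CH2:1][C:2](=O)[CH2:9][C:7]1=O>>O=C1N[CH2:1][C:7]1=O.O=[C:2]=[CH2:9]`.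

What about the saddle point? The reacting atoms there are C1, C2, C9 and C7, and they form a ring of four atoms. I commit to that picture and move on to energies.

I need a convention before any number: the level is B3LYP-D3(BJ)/def2-SVP in the gas phase and the energies are given in electronic energy, unless something else is named; a barrier is counted from the minimum at the reactant end of the path. The saddle point and the minima on both sides were optimised there, and every other level is a single point on those structures.

How high is the climb at the geometry's own level? The calculation finds an 81.1 kcal/mol barrier in electronic energy above the minimum at the reactant end of the path at B3LYP-D3(BJ)/def2-SVP in the gas phase. Where does the path end? The product side gives a 39.9 kcal/mol reaction energy in electronic energy between the minima at the two ends of the path at B3LYP-D3(BJ)/def2-SVP in the gas phase.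

How does the number move when the level changes? I take the levels by name, one at a time. I begin with the level that keeps the basis set, which yields an 82.2 kcal/mol barrier in electronic energy above the minimum at the reactant end of the path at B3LYP/def2-SVP//B3LYP-D3(BJ)/def2-SVP in the gas phase. Its end-to-end value is a 38.5 kcal/mol reaction energy in electronic energy between the minima at the two ends of the path at B3LYP/def2-SVP//B3LYP-D3(BJ)/def2-SVP in the gas phase.

Next level. I get an 83.7 kcal/mol barrier in electronic energy above the minimum at the reactant end of the path at M06-2X/def2-TZVP//B3LYP-D3(BJ)/def2-SVP in the gas phase. As for the shift, going from B3LYP-D3(BJ)/def2-SVP to M06-2X/def2-TZVP//B3LYP-D3(BJ)/def2-SVP, in electronic energy in the gas phase, raises the barrier, counted from the minimum at the reactant end of the path, by 2.6 kcal/mol. The two ends are separated by a 38.4 kcal/mol reaction energy in electronic energy between the minima at the two ends of the path at M06-2X/def2-TZVP//B3LYP-D3(BJ)/def2-SVP in the gas phase.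

One level remains. Here I take the ends of the path before the climb, and they come out with a 38.1 kcal/mol reaction energy in electronic energy between the minima at the two ends of the path at ωB97M-V/def2-TZVP//B3LYP-D3(BJ)/def2-SVP in the gas phase. The climb itself is an 84.4 kcal/mol barrier in electronic energy above the minimum at the reactant end of the path at ωB97M-V/def2-TZVP//B3LYP-D3(BJ)/def2-SVP in the gas phase. Against the geometry's own level, going from B3LYP-D3(BJ)/def2-SVP to ωB97M-V/def2-TZVP//B3LYP-D3(BJ)/def2-SVP, in electronic energy in the gas phase, raises the barrier, counted from the minimum at the reactant end of the path, by 3.3 kcal/mol.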